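`N#C[C:4]1=[C:7](c2ccc(Br)cc2)[C@H:2]2O[C@@H:3]1[CH:1]=[CH:9]2`

C2-C9 and C3-C1 are the bonds that have to break, and no bond has to be made between atoms previously apart, in `N#C[C:4]1=[C:7](c2ccc(Br)cc2)[C@H:2]2O[C@@H:3]1[CH:1]=[CH:9]2>>N#C[c:4]1[c:7](-c2ccc(Br)cc2)[cH:2]o[cH:3]1.[CH:9]#[CH:1]`. The step drawn here, read from left to right, is a retro-Diels-Alder loss of an alkyne from a 7-oxanorbornadiene to a furan.

The reactant `N#C[C:4]1=[C:7](c2ccc(Br)cc2)[C@@H:2]2[CH:9]=[CH:1][C@H:3]1O2` is a bicycle: a six-membered carbocycle spanned by a one-atom oxygen bridge. Its carbocycle runs through C2, C7, C4, C3, C1 and C9, and the oxygen links C2 to C3. It holds two carbon-carbon double bonds, C7-C4 and C1-C9. C4 carries the cyano group and C7 the para-bromophenyl group. C1, C2, C3 and C9 each carry one hydrogen. C2 and C3 are the two stereocentres of the reactant as drawn.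

Two molecules stand on the product side. One is the furan `N#C[c:4]1[cH:3]o[cH:2][c:7]1-c1ccc(Br)cc1`, whose five-membered ring consists of the oxygen and four carbons, C2, C7, C4 and C3. Its cyano and para-bromophenyl groups stand on neighbouring ring carbons, and the furan has no stereocentre. The other product is acetylene `[CH:9]#[CH:1]`, built from C1 and C9 with their hydrogens.

What is new on the product side lies in the bonds between atoms already joined. In a Kekulé drawing of the furan, C2-C7 rises to a double bond and C4-C3 rises to a double bond, while C7-C4 drops to a single bond. In the acetylene, C1-C9 rises to a triple bond.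

Electronic energies in the gas phase are used throughout; a reaction energy is the difference between the separate, relaxed molecules of the two sides; the geometries come from B3LYP-D3(BJ)/def2-SVP and stay the same at both levels. At M06-2X/def2-TZVP this step's reaction energy is 15.8 kcal/mol; at ωB97M-V/def2-TZVP it is 19.4 kcal/mol; the shift is +3.6 kcal/mol. Within the class, over 242 counted steps, shifts run from +3.7 kcal/mol to +5.5 kcal/mol in eight cases of ten, with a median of +4.5 kcal/mol; this step, one of those counted, lies under that span. For a further step of this class, the class's rule gives that step's reaction energy at ωB97M-V/def2-TZVP as the one at M06-2X/def2-TZVP plus 4.5 kcal/mol, give or take 1.0 kcal/mol, that span's farthest reach from its median; that margin is on the change of level alone. Applied to this step, the rule turns 15.8 kcal/mol into 20.3 kcal/mol (plus 4.5 kcal/mol), where ωB97M-V/def2-TZVP gives 19.4 kcal/mol, a gap of 0.9 kcal/mol, inside the margin; since the margin is the span's longer side, a step beyond the end nearer the median can still lie inside it.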